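What can be read off the drawings before any number is asked for? The dipole `C[C:6]#[N+:9][O-:8]` carries a methyl group on C6, a formal positive charge on N9 and a formal negative charge on O8. The alkene `C/[CH:7]=[CH:1]\Cl` carries a chlorine atom on C1 and a methyl group on C7, both on the same side of the double bond. Each alkene carbon also holds one hydrogen.

Which ways can these two molecules join? C6 and O8 are the two ends of the dipole, and each must find one alkene carbon. On the chloro-bearing carbon at carbon path the new bonds are C6-C1 and O8-C7, and the product is `C[C:6]1=[N:9][O:8][C@@H:7](C)[C@H:1]1Cl`. On the chloro-bearing carbon at oxygen path the new bonds are C6-C7 and O8-C1, and the product is `C[C:6]1=[N:9][O:8][C@H:1](Cl)[C@@H:7]1C`. In both cases the reacting atoms form a ring of five atoms at the transition state, and in both products the triple bond C6-N9 drops to a double bond and the double bond C1-C7 drops to a single bond.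

What would one say from the structures alone? The forecaster reasoned that the carbon end of the dipole is its electrophilic terminus. It reasoned that the lone pairs of chlorine would push the occupied-orbital amplitude of the alkene onto the carbon next door, and that the methyl group would push the other way with a weaker effect. The forecaster concluded that C7 should be the partner for C6 and that C1 should be the partner for O8. It thought that chlorine and the ring oxygen on one carbon would be a stabilizing arrangement. The sizes of the two substituents were expected to cancel. The forecaster expected that the chloro-bearing carbon at oxygen path would have the lower barrier, with a gap between the two.

To test this a convention is needed: the level is ωB97M-V/def2-TZVP//B3LYP-D3(BJ)/def2-SVP in the gas phase and the energies are given in electronic energy, unless something else is named; a barrier is counted from the separated molecules. On the question of which barrier lies below the other, the blind forecast that the chloro-bearing carbon at oxygen path would have the lower barrier does not hold: the barrier in electronic energy above the separated molecules at ωB97M-V/def2-TZVP//B3LYP-D3(BJ)/def2-SVP in the gas phase on the chloro-bearing carbon at oxygen path, 17.2 kcal/mol, is higher than that on the chloro-bearing carbon at carbon path, 15.1 kcal/mol. How wide is the separation? In the calculation, the barrier in electronic energy above the separated molecules at ωB97M-V/def2-TZVP//B3LYP-D3(BJ)/def2-SVP in the gas phase of the chloro-bearing carbon at oxygen path lies 2.1 kcal/mol above that of the chloro-bearing carbon at carbon path. The blind forecast of 2.0 kcal/mol for the gap by which the chloro-bearing carbon at oxygen path would lie below the other, both barriers taken in electronic energy above the separated molecules at ωB97M-V/def2-TZVP//B3LYP-D3(BJ)/def2-SVP in the gas phase, came out 4.1 kcal/mol too large. As the computed verdict, the chloro-bearing carbon at carbon path is favoured over the chloro-bearing carbon at oxygen path, of the paths computed.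

Does the order hang on the level used for the energies? At the level of the geometries themselves, the barrier in electronic energy above the separated molecules at B3LYP-D3(BJ)/def2-SVP in the gas phase on the chloro-bearing carbon at carbon path, 10.6 kcal/mol, is lower than that on the chloro-bearing carbon at oxygen path, 12.8 kcal/mol.

Do the products speak the same way? Here the reaction energy in electronic energy between the separate, relaxed molecules of the two sides at ωB97M-V/def2-TZVP//B3LYP-D3(BJ)/def2-SVP in the gas phase on the chloro-bearing carbon at carbon path, -49.0 kcal/mol, is higher than that on the chloro-bearing carbon at oxygen path, -50.2 kcal/mol.

What do the two saddle points look like from the inside? One more convention must be fixed: the charges are IAO charges and the bond orders are of Wiberg's kind, in the IAO basis, at B3LYP-D3(BJ)/def2-SVP. As to their place along the path, the transition state is early in both paths. How far have the new bonds come? In the optimised structure, C6-C1 has made 31% of its change in bond order at the transition state of the chloro-bearing carbon at carbon path, and O8-C7 has made 25% of its change in bond order. Turning to the rival, C6-C7 has made 33% of its change in bond order at the transition state of the chloro-bearing carbon at oxygen path, and O8-C1 has made 21% of its change in bond order.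

Where do the charges differ? On the side of the dipole, the two paths are about the same in the charge on C6 and the charge on O8, all at the transition state. That leaves the alkene carbons to be asked about. One transition state shows a charge of -0.18 e on C1 at the transition state of the chloro-bearing carbon at carbon path and a charge of -0.08 e on C7. The other has a charge of -0.16 e on C7 at the transition state of the chloro-bearing carbon at oxygen path and a charge of -0.13 e on C1.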